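`CC(C)(C)[N:1]=[N+:4]=[N-:9].c1coc([C:2]#[CH:6])n1>>CC(C)(C)[n:1]1[n:4][n:9][c:2](-c2ncco2)[cH:6]1`

`C[N:1]=[N+:4]=[N-:9].c1coc([C:2]#[CH:6])n1>>C[n:1]1[n:4][n:9][c:2](-c2ncco2)[cH:6]1`

The two reactions drawn here belong to one class: read from left to right, each is a 1,3-dipolar cycloaddition of an azide to an alkyne.

In the tert-butyl member and the methyl member alike, the alkyne is the same molecule: a terminal triple bond between C2 and C6, with a hydrogen on C6 and an oxazole ring on C2. The oxazole is attached through its ring carbon that lies between oxygen and nitrogen, and none of its ring bonds is among those that form. Each member also has an organic azide, a chain of three nitrogens, N1, N4 and N9, with a formal positive charge on N4 and a formal negative charge on N9. In both reactions two bonds form: N1-C6 joins the substituted end of the azide to the alkyne carbon that bears hydrogen, and N9-C2 joins the terminal azide nitrogen to the alkyne carbon that bears the oxazole. No bond breaks as drawn; N1-N4, N4-N9 and C6-C2 remain as bonds of the new ring. The one group that is changed stands directly on N1, an atom that gains a bond: the tert-butyl member has a tert-butyl group there, attached through its quaternary carbon, and the methyl member has a methyl group. Each product is a triazole with ring atoms N1, N4, N9, C2 and C6, carrying the varied group on N1, the oxazole on C2 and hydrogen on C6.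

Both members' barriers are counted from the separated molecules; both levels use one set of geometries, optimised at B3LYP-D3(BJ)/def2-SVP; gaps of 1.0 kcal/mol or less are left uncalled; the barriers are given in electronic energy, in the gas phase.

At B3LYP/def2-SVP, the tert-butyl member has a barrier of 19.6 kcal/mol and the methyl member one of 18.4 kcal/mol, a gap of 1.2 kcal/mol with the methyl member as the lower.

At B3LYP-D3(BJ)/def2-SVP the calculation gives 13.8 kcal/mol for the tert-butyl member and 13.6 kcal/mol for the methyl member; with 0.2 kcal/mol between the two, the barriers are too close to call.

Between B3LYP/def2-SVP and B3LYP-D3(BJ)/def2-SVP the two barriers move by -5.8 kcal/mol (the tert-butyl member) and -4.8 kcal/mol (the methyl member); the methyl member's barrier less the tert-butyl member's makes a gap of -1.2 kcal/mol before the change and of -0.2 kcal/mol after, a move of 1.0 kcal/mol.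

Across 420 counted pairs of 327 reactions in this class, the sizes of the moves have these medians: 6.4 kcal/mol for a barrier, 0.6 kcal/mol for a gap; for eight of ten gaps the move is 1.4 kcal/mol or less; among the 213 pairs with a called gap at B3LYP/def2-SVP the order is the same at B3LYP-D3(BJ)/def2-SVP for 163, the other way round for 7 and too close to call for 43; the count takes in this pair too.

As for a further pair of this class, take the gap at B3LYP/def2-SVP as the estimate of the gap at B3LYP-D3(BJ)/def2-SVP, usually to within 1.4 kcal/mol; a barrier by itself moves by 6.4 kcal/mol in the median, at least twice as far as a gap (0.6 kcal/mol); these numbers leave aside how near either level comes to the truth.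

With 1.0 kcal/mol, the move of this pair's gap lies within the allowance of 1.4 kcal/mol; the order of the two is called at B3LYP/def2-SVP and too close to call at B3LYP-D3(BJ)/def2-SVP.

How often such an estimate holds was counted on some computed cases of the class; for further cases it may hold less often.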